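At the reactant end of the path there are two partners and, so far, only what the drawings show, so it is worth asking what those drawings can actually tell us. The ring `[cH:1]1[cH:9][n:6][n:7][cH:10][n:5]1` has six atoms, three of them nitrogen. Walking round it gives C1, C9, N6, N7, C10, N5, which places C9 and C10 opposite each other. The other partner, `[CH2:11]=[CH:4]CC(C)C`, ends in a double bond between C4 and C11. C4 carries the isobutyl group, and C11 is a methylene end.

What has to change? The product `CC(C)C[C@H:4]1[CH2:11][C@@H:10]2[N:5]=[CH:1][C@H:9]1[N:6]=[N:7]2` answers that part from its structure alone. C9-C4 forms. C10-C11 forms. C4-C11 drops to a single bond. In the old ring, C9-N6 drops to a single bond, N7-C10 drops to a single bond, C1-C9 drops to a single bond and C10-N5 drops to a single bond. N6-N7 rises to a double bond. C1-N5 rises to a double bond. C9 and C10 end up as bridgeheads, joined by three bridges of two atoms each: C1 and N5, N6 and N7, C4 and C11.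

That is a list of changes and says nothing about the road between the two ends. So what still has to be known? Where on the path does the transition state lie? How high is the barrier? Where along the path does each new bond reach the middle of its change? What stands at the product end? And what form does the profile take?

Any answer needs a convention. Energies are given in electronic energy at B3LYP-D3(BJ)/def2-SVP in the gas phase, unless something else is named, and a barrier is counted from the complex of the two partners. For the bonds, the charges are IAO charges and the bond orders are of Wiberg's kind, in the IAO basis.

The things to watch are the two gaps between the partners, C9 to C4 and C10 to C11. On the climb, at 24% of the stretch of the path in which the bonds change the electronic energy at B3LYP-D3(BJ)/def2-SVP in the gas phase is 15.0 kcal/mol above the complex of the two partners, with C9-C4 at 2.48 Å (bond order 0.11), C10-C11 at 2.39 Å (0.14).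

Now the saddle point, and the question of its place. In the calculation, the transition state lies at 54% of the stretch of the path in which the bonds change. Placed against the bonds, judged by how far the bond changes have come, the transition state is central.

What does the molecule look like up there? The same two gaps are the ones to inspect. At 54% of the stretch of the path in which the bonds change the electronic energy at B3LYP-D3(BJ)/def2-SVP in the gas phase is 21.3 kcal/mol above the complex of the two partners, with C9-C4 at 2.19 Å (bond order 0.37), C10-C11 at 2.08 Å (0.43).

A single height deserves a second opinion. The calculation assigns the saddle point a barrier in electronic energy above the complex of the two partners at B3LYP-D3(BJ)/def2-SVP in the gas phase that comes to 21.3 kcal/mol, and beside it stands a barrier in electronic energy above the complex of the two partners at ωB97M-V/def2-TZVP//B3LYP-D3(BJ)/def2-SVP in the gas phase that comes to 23.3 kcal/mol.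

Past the saddle point, the next thing to ask of each new bond is where the middle of its change falls. C9-C4 is half changed at 61% of the stretch of the path in which the bonds change, and C10-C11 is half changed at 57% of that stretch.

One end of the stretch remains to be checked, the product end, where the two new bonds are again the place to look. At 100% of the stretch of the path in which the bonds change the electronic energy at B3LYP-D3(BJ)/def2-SVP in the gas phase is 3.9 kcal/mol below the complex of the two partners, with C9-C4 at 1.72 Å (bond order 0.87), C10-C11 at 1.61 Å (0.92).

The last open question concerns the form of the whole profile, and here the path runs in one stage.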